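The trifluoromethyl member: `Brc1ccc([C:7]([CH:3]=[C:9]=[O:6])=[O:1])cc1.FC(F)(F)[CH:5]=[O:10]>>FC(F)(F)[C@@H:5]1[O:1][C:7](c2ccc(Br)cc2)=[CH:3][C:9](=[O:6])[O:10]1`. The hydrogen member: `Brc1ccc([C:7]([CH:3]=[C:9]=[O:6])=[O:1])cc1.[CH2:5]=[O:10]>>Brc1ccc([C:7]2=[CH:3][C:9](=[O:6])[O:10][CH2:5][O:1]2)cc1`. Taken from left to right as drawn, each of the two reactions is a [4+2] cycloaddition of an alpha-oxoketene with a carbonyl compound to a 1,3-dioxin-4-one.

Both members have the same alpha-oxoketene on the left-hand side. A bromophenyl ring sits on C7, C7 carries O1 as a ketone oxygen and is joined to C3, and C3 is doubly bonded to the ketene carbon C9, which holds O6. Beside this molecule stands the carbonyl partner, with C5 doubly bonded to O10. On the right-hand side of each reaction stands one molecule with a six-membered ring, made up of C5, O1, C7, C3, C9 and O10. Two bonds form, O1-C5 and C9-O10, and the left-hand side has neither of them. C7-C3 rises to a double bond. The double bonds O1-C7, C3-C9 and C5-O10 are gone: each drops to a single bond. All of this is the same in the two members.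

The one group that is changed sits on C5. In the trifluoromethyl member, C5 bears a trifluoromethyl group and a hydrogen; in the hydrogen member, a second hydrogen stands in the place of that group. C5 is itself an atom whose bonds change, so the group sits directly on such an atom. On the left-hand side that atom is the carbonyl carbon; on the right-hand side it is the ring carbon between O1 and O10.

At neither level is a structure relaxed again: reactants and products stand as optimised at B3LYP-D3(BJ)/def2-SVP; the four reaction energies are electronic energies, computed for the gas phase; for both members the reaction energy is taken between the separate, relaxed molecules of the two sides, right-hand side less left-hand side; two reaction energies within 1.0 kcal/mol of each other are too close to call; otherwise the more negative one is named as the lower. At M06-2X/def2-TZVP, -36.5 kcal/mol is computed as the reaction energy of the trifluoromethyl member, -37.8 kcal/mol as that of the hydrogen member; the hydrogen member's reaction energy is the lower of the two, by 1.3 kcal/mol. The trifluoromethyl member has a reaction energy of -34.1 kcal/mol at ωB97M-V/def2-TZVP, the hydrogen member one of -34.9 kcal/mol, 0.8 kcal/mol from each other: no lower member is named. Run the hydrogen member's reaction forwards and the trifluoromethyl member's backwards, on paper: the energy of that exchange is the hydrogen member's reaction energy less the trifluoromethyl member's. Putting ωB97M-V/def2-TZVP in place of M06-2X/def2-TZVP shifts the trifluoromethyl member's reaction energy by +2.4 kcal/mol and the hydrogen member's by +2.9 kcal/mol; the difference reads -1.3 kcal/mol at M06-2X/def2-TZVP and -0.8 kcal/mol at ωB97M-V/def2-TZVP and so changes by 0.5 kcal/mol. The count for this class covers 828 pairs built from 470 reactions: the median shift of a reaction energy is 1.9 kcal/mol in size, the median change of a difference 0.3 kcal/mol; eight in ten differences change by 0.5 kcal/mol or less; for the 571 pairs that can be ranked at M06-2X/def2-TZVP, the ranking at ωB97M-V/def2-TZVP is the same in 531, reversed in none and too close to call in 40; the pairs counted for the class include this pair. For one more pair from the class, the difference at M06-2X/def2-TZVP serves as the estimate at ωB97M-V/def2-TZVP, to within 0.5 kcal/mol eight times out of ten; of the 571 ranked pairs the ranking survives in 531; a difference changes by 0.3 kcal/mol in the median, a reaction energy on its own shifts by 1.9 kcal/mol: at least twice as much; the 0.5 kcal/mol reflects how the differences scatter, not how accurate either level is. This pair: a change of 0.5 kcal/mol in the difference, within the 0.5 kcal/mol that covers eight pairs in ten; the hydrogen member lies lower at M06-2X/def2-TZVP, while at ωB97M-V/def2-TZVP no lower member can be named.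

How often such an estimate holds was counted on some computed cases of the class; for further cases it may hold less often.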